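`Clc1ccc([C:9]#[N+:8][S-:2])cc1.CS[C:3]#[C:4]C`

Let us put one carbon on the board and ask what we can hang on it: the position that varies is the group on C3, and we try methylthio, methoxy, trifluoromethyl, difluoromethyl and bromo there. Everything else stays in place. One partner in all five is `[S-:2][N+:8]#[C:9]c1ccc(Cl)cc1`, a chain of three atoms with S2 at one end, N8 in the middle and C9 at the other end, and C9 carries the chlorinated benzene ring. As drawn, S2 bears a formal negative charge and N8 a formal positive one. The other partner has a carbon-carbon triple bond, C4-C3, with a methyl group on C4 and the varied group on C3. Take the methylthio case as drawn: `Clc1ccc([C:9]#[N+:8][S-:2])cc1.CS[C:3]#[C:4]C>>CS[c:3]1[s:2][n:8][c:9](-c2ccc(Cl)cc2)[c:4]1C`.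

Let us walk through what the drawing asks for. Two bonds form, C9-C4 and S2-C3, in the same step. The two ends of the chain meet the two carbons of the triple bond. C9-N8 and C4-C3 are drawn triple on the left, and on the right both stand in the new ring. The product as drawn carries a five-membered ring with sulfur and nitrogen next to each other. The labels pin the direction for every member: C3 goes to sulfur, and C4 goes to the carbon that bears the chlorinated ring. The varied group therefore sits directly on an atom that takes up a new bond, in all five. The chlorine and the methyl group on C4 appear in every member, and neither takes part in a new bond.

We can sort the five by the atom that ties the group to C3. In `C[C:4]#[C:3]SC` that atom is sulfur and in `C[C:4]#[C:3]OC` it is oxygen, each with a methyl group beyond it. In `C[C:4]#[C:3]C(F)(F)F` and `C[C:4]#[C:3]C(F)F` it is carbon, the one with three fluorines, the other with two and a hydrogen. In `C[C:4]#[C:3]Br` a bromine stands on C3 itself.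

Three questions go on the board. How high is the barrier for each group? Which other quantity changes from member to member along with it? And what do the two forming bonds look like at the top of the climb?

We open the energies with one convention: what follows is electronic energy at ωB97M-V/def2-TZVP on geometries from B3LYP-D3(BJ)/def2-SVP in the gas phase wherever nothing else is named, with each barrier counted from the complex of the two partners. We begin with the pair tied through sulfur and oxygen, where the barrier in electronic energy above the complex of the two partners at ωB97M-V/def2-TZVP//B3LYP-D3(BJ)/def2-SVP in the gas phase for the methylthio member, 21.0 kcal/mol, and that for the methoxy member, 20.9 kcal/mol, are about the same. With bromine as the group, the calculation gives a barrier of 20.1 kcal/mol in electronic energy above the complex of the two partners at ωB97M-V/def2-TZVP//B3LYP-D3(BJ)/def2-SVP in the gas phase for the bromo member. The two fluorinated groups go side by side next: the barrier in electronic energy above the complex of the two partners at ωB97M-V/def2-TZVP//B3LYP-D3(BJ)/def2-SVP in the gas phase for the trifluoromethyl member, 16.1 kcal/mol, is lower than that for the difluoromethyl member, 19.1 kcal/mol. Across the five we have a range of 4.9 kcal/mol between the lowest and the highest value of the barrier in electronic energy above the complex of the two partners at ωB97M-V/def2-TZVP//B3LYP-D3(BJ)/def2-SVP in the gas phase in the series.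

Now the reaction energies. In rising order of the reaction energy in electronic energy between the minima at the two ends of the path at ωB97M-V/def2-TZVP//B3LYP-D3(BJ)/def2-SVP in the gas phase: the methoxy member, -84.3 kcal/mol; the bromo member, -82.3 kcal/mol; the trifluoromethyl member, -80.9 kcal/mol; the difluoromethyl member, -77.3 kcal/mol, and the methylthio member, -76.4 kcal/mol, about the same. Does the reaction energy go along with the barrier here? Among the five members, in three of the five pairs that differ in both, the lower barrier in electronic energy above the complex of the two partners at ωB97M-V/def2-TZVP//B3LYP-D3(BJ)/def2-SVP in the gas phase goes with the higher reaction energy between the minima at the two ends of the path, in the other two with the lower: the two do not go one way together; in one further pair the barrier differs though the reaction energy does not.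

We turn to the saddle point itself. The optimised structures have C9-C4 at 2.31 Å and S2-C3 at 2.69 Å at the transition state of the methylthio member, and C9-C4 at 2.42 Å and S2-C3 at 2.59 Å at the transition state of the methoxy member. With fluorine in the group, we find C9-C4 at 2.40 Å and S2-C3 at 2.60 Å at the transition state of the trifluoromethyl member, and C9-C4 at 2.37 Å and S2-C3 at 2.63 Å at the transition state of the difluoromethyl member. The remaining pair of distances is C9-C4 at 2.42 Å and S2-C3 at 2.63 Å at the transition state of the bromo member.

Distances are one measure, and bond orders are another. The bond orders are of Wiberg's kind, in the IAO basis, at B3LYP-D3(BJ)/def2-SVP. How far has each new bond come on that measure? C9-C4 stands at 19% of its change in bond order at the transition state of the methylthio member, and S2-C3 stands at 20% of its change in bond order. S2-C3 and C9-C4 are about equally far along at the transition state of the methylthio member. We write the trifluoromethyl values beneath them: C9-C4 stands at 16% of its change in bond order at the transition state of the trifluoromethyl member, and S2-C3 stands at 21% of its change in bond order. For that group, the calculation adds that at the transition state of the trifluoromethyl member, S2-C3 and C9-C4 are about equally far along. The oxygen-tied group goes on the board as well: C9-C4 stands at 16% of its change in bond order at the transition state of the methoxy member, and S2-C3 stands at 21% of its change in bond order. Two groups remain, and S2-C3 and C9-C4 are about equally far along at the transition state of the difluoromethyl member, while at the transition state of the bromo member, S2-C3 and C9-C4 are about equally far along. Where on the path does the saddle point stand? In the calculation, the transition state is early in all five members.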